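The forecaster had the drawn structures in front of it, along with the bonds that change, the level of theory and the medium. It had no number of the calculation: no energy, no length, no bond order.

The step as drawn is `COc1ccccc1[C@H:8](C)[c:7]1[n:3][o:9][c:2](=O)[o:4]1>>COc1ccccc1[C@H:8](C)[N:3]=[C:7]=[O:4].O=[C:2]=[O:9]`.

On the left stands a five-membered ring of C7, N3, O9, C2 and O4, and C2 also carries a carbonyl oxygen outside the ring. C7 bears C8, a carbon with one hydrogen, a methyl group and an ortho-methoxyphenyl ring. On the right, C8 is bonded to N3, N3 is doubly bonded to C7, and C7 is doubly bonded to O4. C2 leaves with O9 and its carbonyl oxygen as carbon dioxide. Read off the two sides, C8-N3 forms, while C8-C7, N3-O9 and C2-O4 break.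

The step drawn here, read from left to right, is a loss of carbon dioxide from a dioxazolone to an isocyanate (the Lossen type).

How high should the barrier be? The forecaster judged C8 a good migrating group. It reasoned that an electron-rich secondary centre could carry the partial positive charge that develops during the bridging. The forecaster concluded that the barrier should sit in the middle of the range for such a decomposition and should stay clear of the high end.

What should the transition state look like? The forecaster pictured C8 roughly bridging between C7 and N3. It thought the shift the crux of the step. C8-C7 should be appreciably stretched and should still be unbroken. The forecaster expected the forming C8-N3 bond to be somewhat longer, because the cleavage of N3-O9 should precede the shift and the new bond should still be developing. The forecaster judged the ring bonds largely broken and the migration only partway, and it concluded that the transition state would be central.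

What follows is electronic energy at ωB97M-V/def2-TZVP on geometries from B3LYP-D3(BJ)/def2-SVP in the gas phase wherever nothing else is named, with each barrier counted from the minimum at the reactant end of the path.

How high is the climb, then? The step has to pass a 40.6 kcal/mol barrier in electronic energy above the minimum at the reactant end of the path at ωB97M-V/def2-TZVP//B3LYP-D3(BJ)/def2-SVP in the gas phase. The blind forecast of 37.0 kcal/mol for the barrier in electronic energy above the minimum at the reactant end of the path at ωB97M-V/def2-TZVP//B3LYP-D3(BJ)/def2-SVP in the gas phase came out 3.6 kcal/mol too low.

What lies between the two ends of the path? The full step carries a -42.0 kcal/mol reaction energy in electronic energy between the minima at the two ends of the path at ωB97M-V/def2-TZVP//B3LYP-D3(BJ)/def2-SVP in the gas phase. The path runs in one stage, through a saddle point with a single imaginary frequency of 431i cm-1.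

Where does the migrating carbon stand at that saddle point? The path opens with C8-C7 measuring 1.49 Å at the reactant end of the path, and the optimised structure of the saddle point has C8-C7 measuring 1.59 Å at the transition state. The forecast of 1.95 Å for C8-C7 came out 0.36 Å too long.

The bond to nitrogen comes next. The path ends with C8-N3 measuring 1.45 Å at the product end of the path, and the saddle point has C8-N3 measuring 2.23 Å at the transition state. The forecast of 2.05 Å for C8-N3 came out 0.18 Å too short.

What of the two ring bonds? The path opens with N3-O9 measuring 1.41 Å at the reactant end of the path and C2-O4 measuring 1.39 Å. The saddle point has N3-O9 measuring 1.95 Å at the transition state and C2-O4 measuring 2.10 Å.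

The remaining question needs a further measure: by bond order is meant the Wiberg bond order in the IAO basis, by charge the IAO charge, at B3LYP-D3(BJ)/def2-SVP. How far has each bond come? The migrating carbon shows a bond order of 0.13 for C8-N3 at the transition state and a bond order of 0.79 for C8-C7. The ring shows a bond order of 0.34 for N3-O9 and a bond order of 0.21 for C2-O4. The emerging isocyanate and carbon dioxide carry a bond order of 1.48 for C7-O4 and a bond order of 1.67 for O9-C2.

How is the motion of the imaginary mode shared out? N3-O9 makes up 45% of the stretching of the four forming and breaking bonds in the imaginary mode, and C2-O4 makes up 40% of the stretching of the four forming and breaking bonds in the imaginary mode. C8-N3 makes up 11% of the stretching of the four forming and breaking bonds in the imaginary mode, and C8-C7 makes up 4% of the stretching of the four forming and breaking bonds in the imaginary mode.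

The ring oxygens can be followed as well. One carries -0.30 e on O4 at the reactant end of the path, then -0.48 e on O4 at the transition state. The other carries -0.22 e on O9 at the reactant end of the path, then -0.31 e on O9 at the transition state.

Set against the whole path, the four bonds stand as follows. C8-N3 has made 12% of its change in bond order, and C8-C7 has made 21% of its change in bond order. N3-O9 has made 66% of its change in bond order, and C2-O4 has made 78% of its change in bond order. On average the four forming and breaking bonds stand at 44% of their change in bond order.

The blind forecast that the transition state would be central holds: this is a central transition state.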